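`[CH:9]#[N+:1][CH2-:5].C/[N:7]=[CH:6]/CC(F)(F)F>>C[N:7]1[CH2:5][N:1]=[CH:9][C@@H:6]1CC(F)(F)F`

`CC[C:9]#[N+:1][CH2-:5].C/[N:7]=[CH:6]/CC(F)(F)F>>CC[C:9]1=[N:1][CH2:5][N:7](C)[C@@H:6]1CC(F)(F)F`

The two reactions shown share their class: either one, taken from left to right as drawn, is a 1,3-dipolar cycloaddition of a nitrile ylide to an imine.

In both reactions the left-hand side holds the same imine, in which N7 bears a methyl group and is double-bonded to C6, and C6 bears a trifluoroethyl group. Its partner is a nitrile ylide: C9 is triple-bonded to N1, and N1 is joined to the methylene carbon C5. The right-hand side of each reaction is one molecule with a five-membered ring. The ring runs N7, C5, N1, C9, C6 and back to N7. The new bonds on the right-hand side are C9-C6 and C5-N7, in the hydrogen member and the ethyl member alike. No bond is lost outright: C6-N7 drops to a single bond, the triple bond at C9 stands as a double bond to N1, and the formal charges on N1 and C5 are gone. The one group changed is the substituent on C9: a hydrogen atom in the hydrogen member, an ethyl group in the ethyl member. On the left-hand side it stands on the terminal carbon of the ylide, an atom whose bonds change. On the right-hand side it stands on that same atom, now a ring carbon bonded to C6 and N1.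

Either member's reaction energy is a difference between the separate, relaxed molecules of the two sides: right-hand side less left-hand side; reactants and products keep their gas-phase structures, and the solvent model is applied to these in a single-point calculation; what is compared throughout is the electronic reaction energy at B3LYP-D3(BJ)/def2-SVP; reaction energies are ranked with their signs, the more negative being the lower, and not ranked at 1.0 kcal/mol or less apart.

In the gas phase the reaction energy of the hydrogen member is -61.6 kcal/mol and that of the ethyl member -63.1 kcal/mol: a difference of 1.5 kcal/mol, and the ethyl member lies lower.

For the reaction energy in a conductor-like polarizable continuum model of acetonitrile the calculation returns -60.0 kcal/mol for the hydrogen member and -61.8 kcal/mol for the ethyl member, so that the ethyl member lies 1.8 kcal/mol lower.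

The difference, the ethyl member's reaction energy less the hydrogen member's, is itself a reaction energy: that of a formal exchange, the ethyl member's reaction run forwards and the hydrogen member's run backwards.

Between the gas phase and the conductor-like model of acetonitrile the shifts in reaction energy are +1.6 kcal/mol for the hydrogen member, +1.3 kcal/mol for the ethyl member; the difference was -1.5 kcal/mol and becomes -1.8 kcal/mol: a change of 0.3 kcal/mol.

For 41 pairs from 41 reactions of the class, the median shift of a reaction energy is 1.6 kcal/mol in size, the median change of a difference 0.4 kcal/mol; eight in ten differences change by 0.8 kcal/mol or less; a lower member can be named in the gas phase in 35 pairs: in the conductor-like model of acetonitrile the same member is lower in 35, the other in none, and the call is too close in none; this pair is part of that count.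

For a pair of the class that was not counted, the difference in the gas phase serves as the estimate in the conductor-like model of acetonitrile, to within 0.8 kcal/mol eight times out of ten; of the 35 ranked pairs the ranking survives in 35; single reaction energies are shifted at least twice as much, 1.6 kcal/mol against 0.4 kcal/mol in the median; agreement between the two settings is counted; the accuracy of the continuum model is a separate matter.

This pair: a change of 0.3 kcal/mol in the difference, within the 0.8 kcal/mol that covers eight pairs in ten; the ethyl member stays the lower member, in the gas phase and in the conductor-like model of acetonitrile.

How often such an estimate holds was counted on some computed cases of the class; for further cases it may hold less often.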